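`NO[C:4](=O)[CH2:9][C:5](=[O:6])[NH2:3]`

One bond has to be made, C4-N3, and two have to be broken, C9-C4 and C5-N3, in `NO[C:4](=O)[CH2:9][C:5](=[O:6])[NH2:3]>>[O:6]=[C:5]=[CH2:9].NO[C:4](=O)[NH2:3]`. In this step a carbon-nitrogen bond forms, a carbon-carbon bond breaks, a carbon-nitrogen bond breaks and a carbon-carbon single bond becomes a double bond; the steps of its class, steps that start from one molecule, taken from two public data sets and computed anew, all share this pattern of bonds between the same elements. Membership goes by the changing bonds and by which of them share an atom, not by what else the molecule bears; the largest member has 10 non-hydrogen atoms.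

The reactant `NO[C:4](=O)[CH2:9][C:5]([NH2:3])=[O:6]` is a single open chain with no ring in it. Its methylene carbon C9 stands between two carbonyl carbons, C4 and C5. C5 is the carbon of a primary amide: it bears the carbonyl oxygen O6 and the nitrogen N3, which carries two hydrogens. C4 bears its own carbonyl oxygen and, beside it, a second oxygen that leads on to a terminal amino group. One molecule goes in and two come out. N3 passes from C5 over to C4, while C4 parts from C9, and C9-C5 rises to a double bond. At the saddle point C4, C9, C5 and N3 form the ring of the reacting atoms, and O6 lies outside it. In the ketene `[CH2:9]=[C:5]=[O:6]`, C5 bears two double bonds, one to the methylene carbon C9 and one to O6. In the carbamate `NO[C:4]([NH2:3])=O`, C4 bears N3 where the reactant had C9.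

The geometries come from B3LYP-D3(BJ)/def2-SVP; the barriers, electronic energies in the gas phase, count from the minimum at the reactant end of the path. From M06-2X/def2-TZVP to ωB97M-V/def2-TZVP this step's barrier goes from 71.4 kcal/mol to 72.1 kcal/mol: by +0.7 kcal/mol. In its class, 419 steps computed alike, the same change comes to +0.1 kcal/mol in the median and to between -1.2 kcal/mol and +1.2 kcal/mol in eight of ten: this step lies inside that span. The class's median move is small, +0.1 kcal/mol, so it is the allowance that counts; take the barrier at M06-2X/def2-TZVP of a next step computed alike and add the median of its class; the barrier at ωB97M-V/def2-TZVP should lie within 1.3 kcal/mol of that: in the class itself that held for eight of ten or more of the steps. This step's own barriers, 71.4 kcal/mol at M06-2X/def2-TZVP and 72.1 kcal/mol at ωB97M-V/def2-TZVP, differ by 0.7 kcal/mol; with the median added the sum reads 71.5 kcal/mol and misses by 0.6 kcal/mol: within the allowance. This step is itself among the 419 steps counted.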